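`C[S@@:8](=[O:9])[CH2:1][CH2:3]c1ccoc1>>C[S:8][OH:9].c1cc([CH:3]=[CH2:1])co1`

`C[S@@:8](=[O:9])[CH2:1][CH2:3]C=O>>C[S:8][OH:9].O=C[CH:3]=[CH2:1]`

The two reactions shown share their class: either one, taken from left to right as drawn, is a sulfoxide syn elimination.

The 3-furyl member and the formyl member share one reacting core. Each left-hand side is a single molecule in which S8 carries a methyl group, O9 and the methylene carbon C1; C1 is joined to C3, and C3 carries H3. Each right-hand side consists of two separate molecules. One of them is common to both reactions: S8 holds the methyl group and O9, and O9 holds the former H3. The other contains C1 and C3. In both reactions the H3-O9 bond forms, the H3-C3 and C1-S8 bonds break, S8-O9 drops to a single bond, and C3-C1 rises to a double bond. The one changed group sits on C3, an atom whose bonds change. In the 3-furyl member it is a five-membered ring of four carbons and one oxygen, attached to C3 through a ring carbon that is not bonded to the ring oxygen. In the formyl member it is a carbon doubly bonded to oxygen and carrying one hydrogen, attached to C3 through that carbon. On the right-hand side the group stands on C3 as well, at the double bond to C1.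

Reaction energies are ranked with their signs, the more negative being the lower, and not ranked at 1.0 kcal/mol or less apart; what is compared throughout is the electronic reaction energy in the gas phase; the same structures, those optimised at B3LYP-D3(BJ)/def2-SVP, are used at both levels; both reaction energies are defined alike: the difference between the separate, relaxed molecules of the two sides, with the left-hand side subtracted. For the reaction energy at B3LYP/def2-SVP the calculation returns 3.1 kcal/mol for the 3-furyl member and 5.3 kcal/mol for the formyl member: a difference of 2.2 kcal/mol, and the 3-furyl member lies lower. The 3-furyl member has a reaction energy of 9.9 kcal/mol at B3LYP-D3(BJ)/def2-SVP, the formyl member one of 11.4 kcal/mol; the 3-furyl member's reaction energy is the lower of the two, by 1.5 kcal/mol. Subtracting the 3-furyl member's reaction energy from the formyl member's gives the energy of a formal exchange: the formyl member's reaction forwards, the 3-furyl member's backwards. The step from B3LYP/def2-SVP to B3LYP-D3(BJ)/def2-SVP changes the reaction energy of the 3-furyl member by +6.8 kcal/mol and that of the formyl member by +6.1 kcal/mol; with its sign, the difference is +2.2 kcal/mol before and +1.5 kcal/mol after the change, 0.7 kcal/mol apart. In this class, where 74 pairs of 69 reactions are counted, by size, reaction energies shift by 7.0 kcal/mol in the median and differences change by 0.8 kcal/mol; eight in ten differences change by no more than 1.4 kcal/mol; ranking is possible at B3LYP/def2-SVP for 57 pairs: at B3LYP-D3(BJ)/def2-SVP the ranking comes out the same in 42, opposite in none, too close to call in 15; this pair was itself counted. On a further pair from this class, no correction is applied: the difference at B3LYP/def2-SVP is taken over at B3LYP-D3(BJ)/def2-SVP, and eight times out of ten that misses by 1.4 kcal/mol or less; the ranking is kept in 42 of 57 ranked pairs; one reaction energy alone shifts by 7.0 kcal/mol in the median, at least double the 0.8 kcal/mol of a difference; the counts compare one setting with the other and give no verdict on either level. In this pair the difference changes by 0.7 kcal/mol, within the rule's 1.4 kcal/mol; at B3LYP/def2-SVP as at B3LYP-D3(BJ)/def2-SVP, the lower reaction energy belongs to the 3-furyl member.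

How often such an estimate holds was counted on some computed cases of the class; for further cases it may hold less often.

With the geometries unchanged, a better level, ωB97M-V/def2-TZVP, gives reaction energies of +17.1 kcal/mol for the 3-furyl member and +17.4 kcal/mol for the formyl member. By those values the two reaction energies are too close to rank.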